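Two new bonds have to be made in `COC(=O)[N:9]=[N+:8]=[N-:6].C/[CH:3]=[CH:2]/[N+](=O)[O-]>>COC(=O)[N:9]1[N:8]=[N:6][C@H:2]([N+](=O)[O-])[C@H:3]1C`: N9-C3 and N6-C2. The azide end N9 carries the ester group and ties to C3, the alkene carbon with the methyl group. The other azide end, N6, ties to C2, the carbon with the nitro group. As drawn, no bond is cut outright. C3-C2 drops to a single bond, and so does N9-N8. The product is a five-membered ring of three nitrogens and two carbons.

As drawn, from left to right, this step is a 1,3-dipolar cycloaddition of an azide to an alkene.

Anyone planning this reaction will ask for "the barrier", and one saddle point carries several such numbers, all correct. How high is it in bare electronic energy? What happens to that figure as zero-point energy, enthalpy, free energy, the treatment of low modes and the standard state come in, one at a time? And where does the product end up against the starting materials?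

First the ground rules: unless something else is named, an energy here is an electronic energy at ωB97M-V/def2-TZVP on geometries from B3LYP-D3(BJ)/def2-SVP in the gas phase and a barrier is counted from the separated molecules. On that footing the step shows a barrier of 19.0 kcal/mol in electronic energy above the separated molecules at ωB97M-V/def2-TZVP//B3LYP-D3(BJ)/def2-SVP in the gas phase.

The first correction to look at is zero-point energy. With it, the step shows a barrier of 19.9 kcal/mol in electronic energy with zero-point energy above the separated molecules at ωB97M-V/def2-TZVP//B3LYP-D3(BJ)/def2-SVP in the gas phase. At B3LYP-D3(BJ)/def2-SVP in the gas phase, electronic energy with zero-point energy in place of electronic energy moves the barrier, counted from the separated molecules, by 0.9 kcal/mol: the two values count as about the same.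

Enthalpy is the next rung on the ladder. Here the step shows a barrier of 19.5 kcal/mol in enthalpy above the separated molecules at ωB97M-V/def2-TZVP//B3LYP-D3(BJ)/def2-SVP in the gas phase. At B3LYP-D3(BJ)/def2-SVP in the gas phase, enthalpy in place of electronic energy moves the barrier, counted from the separated molecules, by 0.5 kcal/mol: the two values count as about the same.

Free energy comes next, taken to begin with on plain harmonic vibrations. The step now shows a barrier of 32.2 kcal/mol in free energy (harmonic, 1 atm) above the separated molecules at ωB97M-V/def2-TZVP//B3LYP-D3(BJ)/def2-SVP in the gas phase. At B3LYP-D3(BJ)/def2-SVP in the gas phase, free energy (harmonic, 1 atm) in place of electronic energy raises the barrier, counted from the separated molecules, by 13.2 kcal/mol.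

The low modes can be handled another way. The treatment after Grimme places each vibration's entropy between that of a harmonic oscillator and that of a free rotor, closer to the rotor the softer the vibration, while zero-point energy and enthalpy stay harmonic. With that treatment the step shows a barrier of 33.3 kcal/mol in free energy (low modes after Grimme, 1 atm) above the separated molecules at ωB97M-V/def2-TZVP//B3LYP-D3(BJ)/def2-SVP in the gas phase.

The last switch on the ladder is the standard state. With harmonic vibrations the step shows a barrier of 30.3 kcal/mol in free energy (harmonic, 1 M) above the separated molecules at ωB97M-V/def2-TZVP//B3LYP-D3(BJ)/def2-SVP in the gas phase. With the low modes after Grimme it shows a barrier of 31.4 kcal/mol in free energy (low modes after Grimme, 1 M) above the separated molecules at ωB97M-V/def2-TZVP//B3LYP-D3(BJ)/def2-SVP in the gas phase.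

Where does the step lead?

The path shows a reaction energy that comes to -17.7 kcal/mol in electronic energy between the minima at the two ends of the path at B3LYP-D3(BJ)/def2-SVP in the gas phase.

The path also shows a reaction energy that comes to -22.6 kcal/mol in electronic energy between the minima at the two ends of the path at ωB97M-V/def2-TZVP//B3LYP-D3(BJ)/def2-SVP in the gas phase.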